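`C=C/[CH:8]=[CH:4]\[CH:6]=[C:1](\OC)[CH2:2]C(=O)OC`

C2 carries the ester group and the hydrogen H2, and its neighbour C1 carries a methoxy group. Along the chain from C1 come C6, C4 and C8, and C8 carries a vinyl group. The step as drawn is `C=C/[CH:8]=[CH:4]\[CH:6]=[C:1](\OC)[CH2:2]C(=O)OC>>C=C[CH2:8]/[CH:4]=[CH:6]\[C:1](OC)=[CH:2]\C(=O)OC`. The step drawn here, read from left to right, is a [1,5]-sigmatropic hydrogen shift. H2 leaves C2 for C8: the H2-C2 bond breaks and H2-C8 forms. In the drawing, C2-C1 rises to a double bond, C6-C4 rises to a double bond, C1-C6 drops to a single bond and C4-C8 drops to a single bond.

From the structures the forecaster reasoned that this shift was allowed by heat. It expected a barrier somewhat below that of a plain pentadiene. The forecaster reasoned that the methoxy group on C1 and the ester group on C2 would polarize the reacting chain. It thought H2 would become more protic and that the transfer would get easier. At the end of the step, the triene of the reactant would lose one conjugated double bond. The forecaster argued that the push-pull conjugation between the methoxy group and the ester group would roughly make up for that loss. It expected the balance to tip toward the product and the step to release energy.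

Now the height of the climb. What follows is electronic energy at ωB97M-V/def2-TZVP on geometries from B3LYP-D3(BJ)/def2-SVP in the gas phase wherever nothing else is named, with each barrier counted from the reactant at its lowest located minimum. The calculation gives a barrier in electronic energy above the reactant at its lowest located minimum at ωB97M-V/def2-TZVP//B3LYP-D3(BJ)/def2-SVP in the gas phase that comes to 43.4 kcal/mol. The blind forecast of 31.0 kcal/mol for the barrier in electronic energy above the reactant at its lowest located minimum at ωB97M-V/def2-TZVP//B3LYP-D3(BJ)/def2-SVP in the gas phase was 12.4 kcal/mol too low.

Bare electronic energy is only the first kind of energy to look at. With zero-point energy included, the saddle point stands at a barrier in electronic energy with zero-point energy above the reactant at its lowest located minimum at ωB97M-V/def2-TZVP//B3LYP-D3(BJ)/def2-SVP in the gas phase that comes to 39.9 kcal/mol. Enthalpy brings a barrier in enthalpy above the reactant at its lowest located minimum at ωB97M-V/def2-TZVP//B3LYP-D3(BJ)/def2-SVP in the gas phase that comes to 39.2 kcal/mol. The harmonic free energy yields a barrier in free energy (harmonic, 1 atm) above the reactant at its lowest located minimum at ωB97M-V/def2-TZVP//B3LYP-D3(BJ)/def2-SVP in the gas phase that comes to 41.9 kcal/mol. The treatment after Grimme gives each vibration an entropy between that of a harmonic oscillator and that of a free rotor, the softer the vibration the closer to the rotor, while zero-point energy and enthalpy stay harmonic. That treatment yields a barrier in free energy (low modes after Grimme, 1 atm) above the reactant at its lowest located minimum at ωB97M-V/def2-TZVP//B3LYP-D3(BJ)/def2-SVP in the gas phase that comes to 41.0 kcal/mol. On the other standard state, the harmonic free energy stands as a barrier in free energy (harmonic, 1 M) above the reactant at its lowest located minimum at ωB97M-V/def2-TZVP//B3LYP-D3(BJ)/def2-SVP in the gas phase that comes to 41.9 kcal/mol. The low-mode version on that state shows a barrier in free energy (low modes after Grimme, 1 M) above the reactant at its lowest located minimum at ωB97M-V/def2-TZVP//B3LYP-D3(BJ)/def2-SVP in the gas phase that comes to 41.0 kcal/mol.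

The count can start from a second zero as well, and that count yields a barrier in electronic energy above the minimum at the reactant end of the path at ωB97M-V/def2-TZVP//B3LYP-D3(BJ)/def2-SVP in the gas phase that comes to 33.2 kcal/mol.

Now to where the step leads. The path shows a reaction energy of -3.3 kcal/mol in electronic energy between the minima at the two ends of the path at ωB97M-V/def2-TZVP//B3LYP-D3(BJ)/def2-SVP in the gas phase. The same path carries a reaction energy of -3.1 kcal/mol in electronic energy between the minima at the two ends of the path at B3LYP-D3(BJ)/def2-SVP in the gas phase. The two sides show a reaction energy of 7.4 kcal/mol in electronic energy between the separate, relaxed molecules of the two sides at ωB97M-V/def2-TZVP//B3LYP-D3(BJ)/def2-SVP in the gas phase. The blind forecast of -5.0 kcal/mol for the reaction energy in electronic energy between the separate, relaxed molecules of the two sides at ωB97M-V/def2-TZVP//B3LYP-D3(BJ)/def2-SVP in the gas phase was 12.4 kcal/mol too low.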